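`C[C@H:6]1[C:1](=O)[CH:3]=[C:7]1CC#N`

How much does the barrier of this step differ from one level of theory to the next?

Let us begin with what sits on the reacting atoms as drawn. C1 carries the carbonyl oxygen and is bonded to C6, which carries a methyl group and one hydrogen. C6 is also bonded to C7, and C7 carries a methylene group that bears the cyano group. C3 has one hydrogen and is joined to C7 by a double bond. The whole reaction as drawn is `C[C@H:6]1[C:1](=O)[CH:3]=[C:7]1CC#N>>C/[CH:6]=[C:7](/CC#N)[CH:3]=[C:1]=O`.

The reactant holds a four-membered ring. Now read across the arrow. C1-C6 breaks, and that opens the ring. C1-C3 rises to a double bond, leaving C1 doubly bonded to both oxygen and C3. C7-C6 rises to a double bond, and C3-C7 drops to a single bond. The product is an open chain, with the methyl group on C6 and the methylene group with its cyano group on C7.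

As drawn, from left to right, this step is an electrocyclic ring opening of a cyclobutenone to a vinylketene.

The saddle point and the minima on both sides were optimised at B3LYP-D3(BJ)/def2-SVP, in the gas phase. Every other level here is a single point on those structures. Two questions are now open. How far does the barrier differ at each of the other levels? And what does the reaction energy come to at each of them?

Unless something else is named, barriers are counted from the reactant at its lowest located minimum and given in electronic energy, in the gas phase, at B3LYP-D3(BJ)/def2-SVP. We take the shifts before the barriers themselves, one level at a time. Set against B3LYP-D3(BJ)/def2-SVP, M06-2X/def2-TZVP//B3LYP-D3(BJ)/def2-SVP raises the barrier, counted from the reactant at its lowest located minimum, by 2.3 kcal/mol; both barriers are in electronic energy in the gas phase. Turning to the next level, set against B3LYP-D3(BJ)/def2-SVP, PBE0-D3(BJ)/def2-TZVP//B3LYP-D3(BJ)/def2-SVP raises the barrier, counted from the reactant at its lowest located minimum, by 1.6 kcal/mol; both barriers are in electronic energy in the gas phase. For the remaining level, set against B3LYP-D3(BJ)/def2-SVP, ωB97X-D/def2-TZVP//B3LYP-D3(BJ)/def2-SVP raises the barrier, counted from the reactant at its lowest located minimum, by 4.0 kcal/mol; both barriers are in electronic energy in the gas phase.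

And the barriers themselves, in the same order of levels? One set of structures, the saddle point and the minima on both sides as optimised at B3LYP-D3(BJ)/def2-SVP, gives a barrier in electronic energy above the reactant at its lowest located minimum in the gas phase of 28.7 kcal/mol at B3LYP-D3(BJ)/def2-SVP, 31.0 kcal/mol at M06-2X/def2-TZVP, 30.3 kcal/mol at PBE0-D3(BJ)/def2-TZVP and 32.7 kcal/mol at ωB97X-D/def2-TZVP.

Now the reaction energies, from the reactant across to the open chain. For the step as a whole, the calculation arrives at a reaction energy that comes to -4.1 kcal/mol in electronic energy between the reactant and the product, each at its lowest located minimum at B3LYP-D3(BJ)/def2-SVP in the gas phase. Among the single points, the computed value opens with a reaction energy that comes to -4.4 kcal/mol in electronic energy between the reactant and the product, each at its lowest located minimum at M06-2X/def2-TZVP//B3LYP-D3(BJ)/def2-SVP in the gas phase. Next comes a reaction energy that comes to -1.3 kcal/mol in electronic energy between the reactant and the product, each at its lowest located minimum at PBE0-D3(BJ)/def2-TZVP//B3LYP-D3(BJ)/def2-SVP in the gas phase. The remaining level has a reaction energy that comes to -1.1 kcal/mol in electronic energy between the reactant and the product, each at its lowest located minimum at ωB97X-D/def2-TZVP//B3LYP-D3(BJ)/def2-SVP in the gas phase.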